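Five atoms make up the ring at the saddle point of `C[N:4]=[N+:7]=[N-:2].N#CC[CH:3]=[CH2:6]>>C[N:4]1[N:7]=[N:2][CH2:6][C@@H:3]1CC#N`: N4, N7 and N2 of the azide, and C3 and C6 of the alkene. As drawn, from left to right, this step is a 1,3-dipolar cycloaddition of an azide to an alkene.

N4 carries the methyl group, N7 stands in the middle of the azide chain and N2 is its terminal nitrogen. On the alkene, C3 carries the cyanomethyl group and C6 is the methylene end. Two bonds form, N4-C3 and N2-C6. N4-N7 drops to a single bond, and C3-C6 drops to a single bond. The drawn product is a five-membered ring that holds the three nitrogens and the two alkene carbons, with the methyl group still on N4 and the side chain still on C3.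

The structures leave two questions open. How high does this saddle point lie above the separated azide and alkene? And how far does that number differ from one level of theory to another?

The saddle point and the minima on both sides were optimised at B3LYP-D3(BJ)/def2-SVP in gas phase. Every other level discussed here is a single point on those optimised structures. Here, energies are given in electronic energy at B3LYP-D3(BJ)/def2-SVP in the gas phase and a barrier is counted from the separated molecules, unless something else is named. The level that supplied the structures yields a barrier of 12.1 kcal/mol in electronic energy above the separated molecules at B3LYP-D3(BJ)/def2-SVP in the gas phase. Single points on those structures then give a barrier of 17.2 kcal/mol in electronic energy above the separated molecules at B3LYP/6-31G(d)//B3LYP-D3(BJ)/def2-SVP in the gas phase. The remaining level gives a barrier of 17.3 kcal/mol in electronic energy above the separated molecules at ωB97X-D/6-311+G(d,p)//B3LYP-D3(BJ)/def2-SVP in the gas phase.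

What separates the two ends of the step, the azide and alkene on one side and the ring on the other? The level of the geometry yields a -28.7 kcal/mol reaction energy in electronic energy between the separate, relaxed molecules of the two sides at B3LYP-D3(BJ)/def2-SVP in the gas phase. The first single point gives a -25.3 kcal/mol reaction energy in electronic energy between the separate, relaxed molecules of the two sides at B3LYP/6-31G(d)//B3LYP-D3(BJ)/def2-SVP in the gas phase. The second gives a -32.5 kcal/mol reaction energy in electronic energy between the separate, relaxed molecules of the two sides at ωB97X-D/6-311+G(d,p)//B3LYP-D3(BJ)/def2-SVP in the gas phase.

The comparison covers this one saddle point and these three levels. How large is the step from the geometry's own level to each of the others? For the first single point, going from B3LYP-D3(BJ)/def2-SVP to B3LYP/6-31G(d)//B3LYP-D3(BJ)/def2-SVP, in electronic energy in the gas phase, raises the barrier, counted from the separated molecules, by 5.1 kcal/mol. For the second, going from B3LYP-D3(BJ)/def2-SVP to ωB97X-D/6-311+G(d,p)//B3LYP-D3(BJ)/def2-SVP, in electronic energy in the gas phase, raises the barrier, counted from the separated molecules, by 5.2 kcal/mol.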